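Start with what sits on the reacting atoms in `C/[C:2](=[CH:5]/[C:3](c1ccccn1)=[O:1])[O:4][SiH3:9]>>C[C:2](/[CH:5]=[C:3](/c1ccccn1)[O:1][SiH3:9])=[O:4]`. On the left, O4 carries the silyl group, and C2, the carbon bonded to O4, also bears a methyl group. C3 carries O1 as a carbonyl oxygen, and it also bears a pyridine ring, joined through the carbon next to the ring nitrogen. C5, with its one hydrogen, links C2 and C3. What changes when you go across the arrow? O1-Si9 forms and O4-Si9 breaks. C3-C5 rises to a double bond, and so does C2-O4, while O1-C3 and C5-C2 each drop to a single bond.

The step drawn here, read from left to right, is a 1,5-shift of a silyl group between the two oxygens of a silyl enol ether of a 1,3-dicarbonyl compound.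

What would you estimate from the drawing alone? The forecaster reasoned that silicon would readily accept a fifth contact while bound to both oxygens. It thought the conjugated carbon bridge would hold the two oxygens at a distance suited to bridging. It assumed that a silyl group carrying only hydrogens would pay no penalty in the bridged geometry. It concluded that the barrier should be of middling height. And the energy of the step itself? The forecaster reasoned that the new double bond in the product would extend conjugation into the pyridine ring. It also reasoned that both isomers would keep full conjugation through the bridge. It concluded that the step should run slightly downhill.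

So how high is the barrier? Fix the terms now: unless something else is named, an energy here is an electronic energy at ωB97M-V/def2-TZVP on geometries from B3LYP-D3(BJ)/def2-SVP in the gas phase, and a barrier is counted from the minimum at the reactant end of the path. The calculation finds a barrier in electronic energy above the minimum at the reactant end of the path at ωB97M-V/def2-TZVP//B3LYP-D3(BJ)/def2-SVP in the gas phase that comes to 3.7 kcal/mol. The blind forecast of 18.0 kcal/mol for the barrier in electronic energy above the minimum at the reactant end of the path at ωB97M-V/def2-TZVP//B3LYP-D3(BJ)/def2-SVP in the gas phase was 14.3 kcal/mol too high.

Now follow that one saddle point through the kinds of energy. Add the vibrational ground state and you have a barrier in electronic energy with zero-point energy above the minimum at the reactant end of the path at ωB97M-V/def2-TZVP//B3LYP-D3(BJ)/def2-SVP in the gas phase that comes to 3.5 kcal/mol. The next stop is a barrier in enthalpy above the minimum at the reactant end of the path at ωB97M-V/def2-TZVP//B3LYP-D3(BJ)/def2-SVP in the gas phase that comes to 3.0 kcal/mol. Going on, you reach a barrier in free energy (harmonic, 1 atm) above the minimum at the reactant end of the path at ωB97M-V/def2-TZVP//B3LYP-D3(BJ)/def2-SVP in the gas phase that comes to 5.3 kcal/mol. On the geometry's own level, going from electronic energy to free energy (harmonic, 1 atm) at B3LYP-D3(BJ)/def2-SVP in the gas phase raises the barrier, counted from the minimum at the reactant end of the path, by 1.6 kcal/mol.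

What does the treatment of low modes after Grimme do? It gives each vibration an entropy between that of a harmonic oscillator and that of a free rotor, closer to the rotor the softer the vibration. With it you get a barrier in free energy (low modes after Grimme, 1 atm) above the minimum at the reactant end of the path at ωB97M-V/def2-TZVP//B3LYP-D3(BJ)/def2-SVP in the gas phase that comes to 4.4 kcal/mol. Change the standard state and you have a barrier in free energy (harmonic, 1 M) above the minimum at the reactant end of the path at ωB97M-V/def2-TZVP//B3LYP-D3(BJ)/def2-SVP in the gas phase that comes to 5.3 kcal/mol, and alongside it a barrier in free energy (low modes after Grimme, 1 M) above the minimum at the reactant end of the path at ωB97M-V/def2-TZVP//B3LYP-D3(BJ)/def2-SVP in the gas phase that comes to 4.4 kcal/mol.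

What if you keep the geometries and change the method? With the saddle point and the minima on both sides kept as optimised at B3LYP-D3(BJ)/def2-SVP, the barrier in electronic energy above the minimum at the reactant end of the path in the gas phase comes to 4.2 kcal/mol at B3LYP-D3(BJ)/def2-SVP, 3.3 kcal/mol at M06-2X/6-31G(d), 2.8 kcal/mol at PBE0-D3(BJ)/def2-TZVP and 3.7 kcal/mol at ωB97M-V/def2-TZVP. In electronic energy in the gas phase, the change from B3LYP-D3(BJ)/def2-SVP to M06-2X/6-31G(d)//B3LYP-D3(BJ)/def2-SVP moves the barrier, counted from the minimum at the reactant end of the path, by 0.9 kcal/mol, which counts as about the same. In electronic energy in the gas phase, the change from B3LYP-D3(BJ)/def2-SVP to PBE0-D3(BJ)/def2-TZVP//B3LYP-D3(BJ)/def2-SVP lowers the barrier, counted from the minimum at the reactant end of the path, by 1.4 kcal/mol.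

Where does the step lead? It ends with a reaction energy in electronic energy between the minima at the two ends of the path at B3LYP-D3(BJ)/def2-SVP in the gas phase that comes to 0.2 kcal/mol. The reaction shows a reaction energy in electronic energy between the minima at the two ends of the path at ωB97M-V/def2-TZVP//B3LYP-D3(BJ)/def2-SVP in the gas phase that comes to 0.2 kcal/mol. The blind forecast of -2.0 kcal/mol for the reaction energy in electronic energy between the minima at the two ends of the path at ωB97M-V/def2-TZVP//B3LYP-D3(BJ)/def2-SVP in the gas phase was 2.2 kcal/mol too low.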